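At the reactant end of the path, before any bond has started to change, there are two molecules: `CC#CC` and `ClB(Cl)Cl`. What do they become? The reaction as drawn is `C[C:4]#[C:2]C.Cl[B:7](Cl)[Cl:8]>>C/[C:4](=[C:2](\C)[Cl:8])[B:7](Cl)Cl`.

What is the first molecule? It is an alkyne, a chain of four carbons with a triple bond between the two inner ones. These inner carbons are C4 and C2, the atoms that react. Each carries one methyl group and nothing else. The alkyne is symmetric as drawn, and the labels alone tell C4 from C2.

What is the second molecule? It is boron trichloride. B7 is bonded to three chlorine atoms by single bonds and carries no fourth group. One of the three chlorines is labelled Cl8, and this is the one that reacts. The other two stay on B7 from one end of the step to the other.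

What comes out? The product is the single molecule `C/C(Cl)=C(\C)B(Cl)Cl`, an alkene with four groups on its double bond. The step drawn here, read from left to right, is a haloboration of an alkyne, boron and the halogen adding to one side over four centres.

Which bonds change between which atoms? Two bonds form and one breaks. C4-B7 forms, which joins boron to the alkyne carbon. C2-Cl8 forms, which places a chlorine on the other alkyne carbon. B7-Cl8 breaks, which takes that same chlorine from boron. Cl8 thus passes from B7 to C2 in the same step, while B7 passes from its three chlorines to a place on C4. The link between the two carbons is drawn triple on the left and double on the right.

What does each reacting atom bear in the product? C4 keeps its methyl group and now holds B7, which keeps two chlorines. C2 keeps its methyl group and now holds Cl8. Neither carbon carries a hydrogen at either end of the step. The two methyl groups remain on the carbons that held them in the alkyne, and each of the two carbons ends with one methyl group and one new partner.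

How far a bond has come means the share that it has made of its change in Wiberg bond order between the path's two ends; energies are electronic, at B3LYP-D3(BJ)/def2-SVP, in the gas phase, counted from the complex of the two partners. The barrier comes to 15.3 kcal/mol, the reaction energy to -8.3 kcal/mol. At the saddle point C4-B7 measures 1.65 Å (bond order 0.73), C2-Cl8 measures 2.42 Å (bond order 0.28) and B7-Cl8 measures 1.96 Å (bond order 0.78).

There the three forming and breaking bonds have come 47% of their way on the mean; in its class, 35 steps computed alike, the median is 41% and eight of ten lie between 36% and 46%: this step lies at the upper edge of that span, within a point of its end. Of these steps the half with a reaction energy of -12.2 kcal/mol or under has its saddle points at a median of 40%, the other half at 43%: in this class the bonds have come less far at the saddle points of the more downhill steps; this step is of the less downhill half. Its class beside two others computed alike, in the order of their median reaction energies; each gives that median and the median of how far the bonds have come at the saddle points: a diimide reduction of an alkyne, 76 steps: -89.2 kcal/mol, 16%; this step's class, 35 steps: -12.2 kcal/mol, 41%; a [2+2] cycloreversion of a beta-lactam to an alkene and an isocyanate, 36 steps: +13.8 kcal/mol, 66%. Within 5 points of the median of this step's class: there lie eight of ten or more of its steps, and so much a next step of the class has to allow for; less far the more downhill that next step is.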